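`n1ccc(cc1)-c1c(-c2ccc(Cl)cc2)n[nH:6][c:7]1[N:3]1[CH2:9][CH2:2][CH:8]([OH:1])[CH2:4][CH2:5]1`

Begin with the rings. At the centre you have a pyrazole, whose three carbons each carry a ring: a chlorophenyl group on the carbon beside the bare ring nitrogen, a pyridine on the middle carbon, and a piperidine on C7, joined through its nitrogen N3 by a single bond. The other pyrazole nitrogen, N6, bears a hydrogen and sits beside C7. Here is the whole molecule: `n1ccc(cc1)-c1c(-c2ccc(Cl)cc2)n[nH:6][c:7]1[N:3]1[CH2:9][CH2:2][CH:8]([OH:1])[CH2:4][CH2:5]1`. Behind both energies and geometries stands a neural network potential, OrbMol v2. Now look at the piperidine, the ring C2-C9-N3-C5-C4-C8, with its hydroxyl group O1 on C8, directly across the ring from N3. What happens here is a piperidine ring leaving its chair. The pyrazole and its two other rings stay outside the moving part, yet they hang on N3, the ring atom that carries the pyrazole. Which chair do you begin in? The chair is the one in which O1 on C8 is equatorial. And where does the ring go? A chair stands at the start and a twist-boat at the end. What does N3 do on the way? The angle sum at N3 moves from about 345° through 352° at the saddle to about 345°. How does the piperidine lie against the pyrazole along N3-C7? At the transition state the twist about N3-C7 (zero when flat) comes to about 40°. The potential was fitted to ωB97M-V in def2-TZVPD. With the shapes in hand, you can ask what the passage costs in energy. The measure is gas-phase electronic energy, from the first minimum. The ring passes through a saddle point 11.3 kcal/mol above the start. One starting conformer stands behind the barrier. And where does the ring end up? Counted from the start, the final form is 5.9 kcal/mol higher. The twist-boat then faces a barrier of 5.4 kcal/mol for the way back. Other ways out of this chair, and the other chair, were not computed.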